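`FC(F)(F)O[C:4]1=[C:7](Cl)[C@H:1]2CC[C@@H:9]1[C:6]2=[O:5]`

Two bonds have to be broken here, C1-C6 and C9-C6, and the reaction as drawn is `FC(F)(F)O[C:4]1=[C:7](Cl)[C@H:1]2CC[C@@H:9]1[C:6]2=[O:5]>>[O+:5]#[C-:6].FC(F)(F)O[C:4]1=[CH:9]CC[CH:1]=[C:7]1Cl`. The step drawn here, read from left to right, is a cheletropic loss of carbon monoxide from a cyclic ketone to a diene.

Take the left side as a synthetic chemist takes it. The starting material, `[O:5]=[C:6]1[C@H:9]2CC[C@@H:1]1[C:7](Cl)=[C:4]2OC(F)(F)F`, is a bicyclic ketone. Its carbonyl carbon C6 is a one-carbon bridge between the two bridgehead carbons C1 and C9, and apart from those two it carries O5 alone. C1 and C9 are tied to each other by two further routes: a two-carbon bridge of plain methylene groups, and an alkene bridge made of C7 and C4. Each bridgehead carries one hydrogen.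

The alkene is where the two sides of the molecule differ. C7, bonded to C1, bears the chlorine. C4, bonded to C9, bears the trifluoromethoxy group, an oxygen holding a carbon with three fluorines on it. So C1 and C9 are different atoms, and C1-C6 and C9-C6 are different bonds: one starts from the bridgehead next to the chlorine-bearing carbon, the other from the bridgehead next to the oxygen-bearing carbon.

The right side holds two molecules. One is carbon monoxide, `[C-:6]#[O+:5]`, made of C6 and O5 and nothing else, with a formal minus charge on C6 and a formal plus charge on O5. C6-O5 is drawn as a double bond in the ketone and as a triple bond in carbon monoxide. The other molecule is the diene `FC(F)(F)OC1=CCCC=C1Cl`, a six-membered carbon ring.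

Nothing new is joined in this step: every other change lies between atoms that are already bonded. C1-C7 rises to a double bond, C4-C9 rises to a double bond, and C7-C4 drops to a single bond. The two bridgeheads end up as the outer carbons of the diene, each keeping its hydrogen and its methylene neighbour. The chlorine and the trifluoromethoxy group stay where they were and now sit on the two inner carbons of the diene, side by side.

How far a bond has come means the share that it has made of its change in Wiberg bond order between the path's two ends; energies are electronic, at B3LYP-D3(BJ)/def2-SVP, in the gas phase, counted from the minimum at the reactant end of the path. The step has a barrier of 33.5 kcal/mol and a reaction energy of +6.4 kcal/mol. At the saddle point C1-C6 measures 2.08 Å (bond order 0.41) and C9-C6 measures 2.11 Å (bond order 0.39). On the mean the two breaking bonds have come 56% of their way at the saddle point; the 333 steps of its class computed alike show a median of 58%, eight of ten between 56% and 60%: this step lies at the lower edge of that span, within a point of its end. Cut in two at their median reaction energy, +28.4 kcal/mol, these steps stand so: the less uphill half has its saddle points at a median of 57%, the other half at 58%: within a point of each other: in this class the two halves do not part; this step is of the less uphill half. Three classes computed alike, in the order of their median reaction energies, each with that median and with the median of how far the bonds have come at its saddle points: 3,848 steps of the kind a Diels-Alder reaction: -34.9 kcal/mol, 35%; 53 steps of the kind a [2+2] cycloaddition of a ketene with an alkene to a cyclobutanone: -28.4 kcal/mol, 41%; this step's own class, 333 steps: +28.4 kcal/mol, 58%. A next step of this step's class has 2 points to allow for around the class's median: eight of ten or more of its steps keep within that.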